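`CC(C)(C)[C@H:7]1[CH:9]=[CH:2][CH2:4][O:8][C:5]1=O>>CC(C)(C)/[CH:7]=[CH:9]/[CH:2]=[CH2:4].O=[C:5]=[O:8]`

`O=[C:5]1[O:8][CH2:4][CH:2]=[CH:9][C@H:7]1C(F)(F)F>>O=[C:5]=[O:8].FC(F)(F)/[CH:7]=[CH:9]/[CH:2]=[CH2:4]`

One class holds both reactions shown: taken from left to right as drawn, either one is a retro-hetero-Diels-Alder loss of carbon dioxide from a 3,6-dihydro-2-pyranone to a diene. The tert-butyl member and the trifluoromethyl member each have one six-membered ring on the left-hand side and two molecules without a ring on the right-hand side. The ring atoms carry the same labels in both members: C5 is the carbonyl carbon, O8 the ring oxygen, C4 a methylene carbon, C2 and C9 the alkene carbons, and C7 the carbon that bears one hydrogen and the varied group. The right-hand side of each reaction holds a diene chain running from C7 to C4, and carbon dioxide, which contains C5 and O8. In both reactions C7-C5 breaks and C4-O8 breaks. O8-C5 rises to a double bond. C7-C9 rises to a double bond, and so does C2-C4, while C9-C2 drops to a single bond. The one group changed is the substituent on C7: a tert-butyl group in the tert-butyl member, a trifluoromethyl group in the trifluoromethyl member. On the left-hand side the group sits directly on C7, an atom of the bonds that change, next to C5 and C9. On the right-hand side it sits on the same atom, at the end of the diene chain opposite C4.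

Either member's reaction energy is a difference between the separate, relaxed molecules of the two sides: right-hand side less left-hand side; reaction energies are ranked with their signs, the more negative being the lower, and not ranked at 1.0 kcal/mol or less apart; the four reaction energies are electronic energies, computed for the gas phase; structures are not part of the comparison: reactants and products are those optimised at B3LYP-D3(BJ)/def2-SVP for both levels.

Taken at B3LYP/def2-SVP, the reaction energy is -7.2 kcal/mol in the tert-butyl member's case and -6.8 kcal/mol in the trifluoromethyl member's; neither is named as the lower, since 0.4 kcal/mol is too close to call.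

At B3LYP-D3(BJ)/def2-SVP the reaction energy of the tert-butyl member is 0.5 kcal/mol and that of the trifluoromethyl member -1.1 kcal/mol: a difference of 1.6 kcal/mol, and the trifluoromethyl member lies lower.

The difference, the trifluoromethyl member's reaction energy less the tert-butyl member's, is what a formal exchange would cost or give: the trifluoromethyl member's reaction forwards together with the tert-butyl member's backwards.

Between B3LYP/def2-SVP and B3LYP-D3(BJ)/def2-SVP the shifts in reaction energy are +7.7 kcal/mol for the tert-butyl member, +5.7 kcal/mol for the trifluoromethyl member: the difference goes from +0.4 kcal/mol to -1.6 kcal/mol, a change of 2.0 kcal/mol.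

Within the class (387 counted pairs from 306 reactions), a pair's difference changes by a median of 0.4 kcal/mol, against 4.5 kcal/mol for a reaction energy alone, both as sizes; in eight pairs out of ten the change is 0.9 kcal/mol or less; a lower member is named at B3LYP/def2-SVP in 276 pairs; at B3LYP-D3(BJ)/def2-SVP that member stays lower in 258, gives way in none, and the call is too close in 18; this pair is one of the pairs counted for the class.

Looking ahead to the next pair of this class, carry the difference at B3LYP/def2-SVP over unchanged; eight times out of ten the difference at B3LYP-D3(BJ)/def2-SVP lies within 0.9 kcal/mol of that; the ranking is kept in 258 of 276 ranked pairs; a difference changes by 0.4 kcal/mol in the median, a reaction energy on its own shifts by 4.5 kcal/mol: at least twice as much; agreement between the two settings is counted; the accuracy of either level is a separate matter.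

The rule, applied to this pair, misses by 2.0 kcal/mol, outside the 0.9 kcal/mol allowed; no ranking can be given at B3LYP/def2-SVP; at B3LYP-D3(BJ)/def2-SVP the trifluoromethyl member is the lower.

How often such an estimate holds was counted on some computed cases of the class; for further cases it may hold less often.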